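The drawing to read is `N(C(=O)Nc1[c:2]([O-:8])cccn1)c1cc(cc(c1)C(F)(F)F)C(F)(F)F.C[CH2:5][Br:9]>>c1(C(F)(F)F)cc(cc(c1)NC(=O)Nc1[c:2](cccn1)[O:8][CH2:5]C)C(F)(F)F.[Br-:9]`. O8 carries the negative charge and sits on C2 of a pyridine ring. The ring carbon next to C2 bears a urea nitrogen, and the other urea nitrogen bears a phenyl ring with two trifluoromethyl groups. C5 is a methylene carbon that holds a methyl group and the bromine Br9. The step is a displacement of halide from an alkyl halide by an aryloxide. One bond forms, O8-C5, and one breaks, C5-Br9.

From the structures one would expect a tame nucleophile here. The forecaster reasoned that the charge on O8 would spread into the electron-poor ring. It thought the two trifluoromethyl groups would make the urea protons more acidic and pull further on that charge. The forecaster expected the neighbouring urea proton to cling to O8 in the reactants, and it reasoned that this contact would have to weaken partly at the transition state. It expected the methyl group on C5 to add a small penalty. The forecaster concluded that this stabilised aryloxide would need a clearly higher barrier than a simple alkoxide. The forecaster reasoned that a weak nucleophile paired with a good leaving group would need a stretched C5-Br9 at the transition state. It expected O8-C5 to stay long there beside a finished ether bond.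

Now the geometry. For comparison, the computation gives C5-Br9 of length 1.97 Å at the reactant end of the path and O8-C5 measuring 1.44 Å at the product end. The computed saddle point has an O8-C5 length of 2.09 Å and C5-Br9 at 2.42 Å at the saddle. The forecast of 1.97 Å for O8-C5 ended up 0.12 Å too short. On the breaking bond, the guess of 2.40 Å for C5-Br9 came out 0.02 Å too short.

Wiberg bond orders and charges were taken from GFN2-xTB. Read that way, the structure has O8-C5 with a bond order of 0.30 at the saddle, beside C5-Br9 with a bond order of 0.52 and C2-O8 with a bond order of 1.28.

Which partner gives electrons? The substrate has given up charge at the transition state, and the bromoethane has taken up charge at the saddle point.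

That leaves the height of the step. A neural network potential named OrbMol v2 gave both energies and geometries. Energies are gas-phase electronic energy, measured from the partners' complex, unless noted. The climb comes out as a barrier of 14.1 kcal/mol. The blind guess of 20.0 kcal/mol for the barrier ended up 5.9 kcal/mol too high. A single initial conformer underlies the barrier. The potential stands in for ωB97M-V in def2-TZVPD.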